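`CN1[CH2:6][CH:4]=[C:7](c2ccccc2F)[CH2:8]1`

Start with the carbons that lose hydrogen. C6 and C8 are both methylene carbons, each bonded to the ring nitrogen, and that nitrogen carries a methyl group. C6 has C4 as its other ring neighbour, and C4 carries one hydrogen. C8 has C7 as its other ring neighbour, and C7 carries an ortho-fluorophenyl group. The step as drawn is `CN1[CH2:6][CH:4]=[C:7](c2ccccc2F)[CH2:8]1>>Cn1[cH:6][cH:4][c:7](-c2ccccc2F)[cH:8]1.[H][H]`. As drawn, from left to right, this step is a loss of dihydrogen from a five-membered ring (a 1,4-elimination across the ring).

The reactant `CN1[CH2:6][CH:4]=[C:7](c2ccccc2F)[CH2:8]1` is a dihydropyrrole: a five-membered ring of one nitrogen and four carbons, running from the nitrogen through C6, C4, C7 and C8 back to the nitrogen. The ring's one double bond as drawn is C4-C7, and C6-C4 and C7-C8 are single bonds. C6 and C8 are not bonded to each other: they share the nitrogen on one side and are linked through C4 and C7 on the other. The hydrogens that leave are H6 on C6 and H8 on C8, and each of these carbons keeps its other hydrogen. The fluorine stands on the phenyl carbon next to the one bonded to C7, and neither the phenyl ring nor the methyl group has a bond on the list of changes.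

Two bonds break, H6-C6 and C8-H8, and one forms, H6-H8, which gives dihydrogen, `[H][H]`. Within the ring, C6-C4 rises to a double bond, C7-C8 rises to a double bond, and C4-C7 drops to a single bond. The ring product `Cn1[cH:6][cH:4][c:7](-c2ccccc2F)[cH:8]1` is a pyrrole with two ring double bonds, and C6 and C8 now bear one hydrogen each.

Counted from the reactant at its lowest located minimum: electronic energies, gas phase, geometries from B3LYP-D3(BJ)/def2-SVP throughout. Between B3LYP/def2-SVP and B3LYP-D3(BJ)/def2-SVP this step's barrier moves by -1.5 kcal/mol: from 47.3 kcal/mol to 45.8 kcal/mol. For that change the class's median is -1.5 kcal/mol over 159 steps computed alike; eight of ten lie between -2.1 kcal/mol and -0.9 kcal/mol; this step lies inside that span. What to allow for on a next step of this class computed alike: 0.6 kcal/mol around the barrier at B3LYP/def2-SVP with the class's median added, as in eight of ten or more of these steps. For this step too the sum came within the allowance: 45.8 kcal/mol, 0.0 kcal/mol from its barrier at B3LYP-D3(BJ)/def2-SVP; without the median added the miss is 1.5 kcal/mol; this step is one of the 159 steps counted.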